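In `CCC(=O)[N-:2][N+:9](C)=[CH2:1].C[Se][CH:6]=[CH2:3]>>CCC(=O)[N:2]1[N:9](C)[CH2:1][C@H:6]([Se]C)[CH2:3]1`, the bonds to be made are C1-C6 and N2-C3. As drawn, from left to right, this step is a 1,3-dipolar cycloaddition of an azomethine imine to an alkene. The azomethine imine `[CH2:1]=[N+:9](C)[N-:2]C(=O)CC` has an open chain of C1, N9 and N2. C1 is a methylene end, joined by a double bond to N9. N9 carries a methyl group and the positive formal charge, and it is bonded to N2. N2 carries the negative formal charge and a propanoyl group, attached through its carbonyl carbon. The alkene `[CH2:3]=[CH:6][Se]C` has C6 and C3 joined by a double bond. C3 is a methylene end, and C6 bears one hydrogen and a methylseleno group, attached through selenium. On the product side stands `CCC(=O)[N:2]1[CH2:3][C@@H:6]([Se]C)[CH2:1][N:9]1C`, one neutral molecule with a five-membered ring of two nitrogen atoms and three carbon atoms. The new bond C1-C6 joins the methylene end of the azomethine imine to the selenium-bearing carbon of the alkene. The new bond N2-C3 joins the acylated nitrogen to the methylene end of the alkene. C1-N9 drops to a single bond, and C6-C3 drops to a single bond. The formal charges on N2 and N9 are gone. In the product, C6 is a stereocentre. All energies are electronic energies in the gas phase; both levels are run on one set of geometries, from B3LYP-D3(BJ)/def2-SVP; reaction energies are differences between the separate, relaxed molecules of the two sides. This step's reaction energy is -37.6 kcal/mol at B3LYP/def2-SVP and -47.6 kcal/mol at B3LYP-D3(BJ)/def2-SVP: a shift of -10.0 kcal/mol. In this class, with 494 steps counted, the shift has its median at -8.6 kcal/mol; -10.2 kcal/mol to -7.3 kcal/mol holds eight of ten; among those counted, this step lies inside that span. As to a further step of the class, take 8.6 kcal/mol off the value at B3LYP/def2-SVP, and the result estimates that step's reaction energy at B3LYP-D3(BJ)/def2-SVP, with a margin of 1.6 kcal/mol, as far as that span reaches from the median; it is the shift's spread that the margin measures: how near either level comes to the true value is another matter. Applied to this step, the rule turns -37.6 kcal/mol into -46.2 kcal/mol (less 8.6 kcal/mol); at B3LYP-D3(BJ)/def2-SVP the calculation gives -47.6 kcal/mol, 1.4 kcal/mol away, inside the margin; if the 8.6 kcal/mol is left out, the gap comes to 10.0 kcal/mol.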